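Groups at the reacting atoms, read straight off the drawing: `COc1ccc([C:6]#[N+:4][CH2-:3])cc1.C[Se][CH:1]=[CH2:2]>>COc1ccc([C:6]2=[N:4][CH2:3][C@H:1]([Se]C)[CH2:2]2)cc1`. The step drawn here, read from left to right, is a 1,3-dipolar cycloaddition of a nitrile ylide to an alkene.

The left-hand molecule, `[CH2-:3][N+:4]#[C:6]c1ccc(OC)cc1`, is a chain of three reacting atoms, C6, N4 and C3, attached to a benzene ring. C6 is the carbon bonded directly to that ring, and the ring carries a methoxy group para to it. C6 has a triple bond to N4, and N4 has the formal plus charge. C3 sits on the other side of N4: a methylene end with two hydrogens and the formal minus charge. The two ends of the chain differ, then: C6 carries the aryl group and no hydrogen, and C3 carries only hydrogens.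

The right-hand molecule, `[CH2:2]=[CH:1][Se]C`, is an alkene with a selenium substituent. C1 is the inner alkene carbon, with one hydrogen and the selenium atom, which holds a methyl group. C2 is the terminal alkene carbon, a methylene end with two hydrogens. The selenium atom and the methoxy group stand outside the bonds that change.

The pairing as drawn: aryl-bearing C6 with the unsubstituted C2, and the methylene end C3 with selenium-bearing C1. Two bonds form: C6-C2 forms and C3-C1 forms. C2-C1 drops to a single bond. The product, `COc1ccc([C:6]2=[N:4][CH2:3][C@H:1]([Se]C)[CH2:2]2)cc1`, carries no formal charge and has a new five-membered ring made of C6, N4, C3, C1 and C2, with a carbon-nitrogen double bond at the aryl-bearing carbon. C1 now bears its hydrogen and the selenium group as a stereocentre of one drawn configuration.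

Both barriers count from the separated molecules, at B3LYP-D3(BJ)/def2-SVP in the gas phase, with geometries and harmonic frequencies of that level; in this class two molecules meet at the saddle point. The energy that vibrations keep at absolute zero, the zero-point energy, differs between starting point and saddle point: that difference is added. The barrier goes from 4.3 kcal/mol in electronic energy to 5.0 kcal/mol with zero-point energy: by +0.7 kcal/mol. 104 reactions of the class are counted: their median correction is +1.4 kcal/mol, and four of five run from +1.0 kcal/mol to +1.6 kcal/mol. Among these reactions a correction of +1.4 kcal/mol brought the electronic barrier to the one with zero-point energy, within a margin of 0.4 kcal/mol, in at least four cases in five. Here: 5.7 kcal/mol by the sum, 5.0 kcal/mol by the calculation: 0.7 kcal/mol apart, outside the margin.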